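Start with what sits at the reacting atoms in `C[C:2]([CH3:3])=[CH:7]/[CH:9]=[N:1]/c1ccc([N+](=O)[O-])cc1`. N1 carries a benzene ring with a nitro group para to it, and N1 is doubly bonded to C9. C9 bears one hydrogen and links to C7, which also bears one hydrogen. C7 is doubly bonded to C2, and C2 carries two methyl groups. One of those methyl groups is C3, and H3 is one of its three hydrogens. N1 has no hydrogen on it in this molecule. The chain runs C3, C2, C7, C9, N1, and H3 moves between the two ends of that five-atom stretch. Reactant and product are isomers, each a neutral molecule. The step as drawn is `C[C:2]([CH3:3])=[CH:7]/[CH:9]=[N:1]/c1ccc([N+](=O)[O-])cc1>>C[C:2](=[CH2:3])/[CH:7]=[CH:9]\[NH:1]c1ccc([N+](=O)[O-])cc1`. As drawn, from left to right, this step is a [1,5] sigmatropic shift of hydrogen from a methyl group, cis to the imine carbon and facing the lone pair of nitrogen, to the nitrogen of a 1-azadiene, giving a dienamine.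

H3-C3 breaks and H3-N1 forms. C3-C2 rises to a double bond, and C7-C9 rises to a double bond. C2-C7 drops to a single bond, and C9-N1 drops to a single bond. The product `[CH2:3]=[C:2](C)/[CH:7]=[CH:9]\[NH:1]c1ccc([N+](=O)[O-])cc1` is new in three places: C3 is a methylene end on C2 with two hydrogens, the new C7-C9 double bond carries C2 and N1 cis to each other, and N1 bears the former H3 beside the ring and C9.

Counted from the reactant at its lowest located minimum: electronic energies, gas phase, geometries from B3LYP-D3(BJ)/def2-SVP throughout. This step's barrier reads 25.3 kcal/mol at B3LYP/def2-SVP and 24.7 kcal/mol at B3LYP-D3(BJ)/def2-SVP, a move by -0.6 kcal/mol. The median move among 193 steps of its class computed alike is -0.7 kcal/mol; eight of ten moves range from -1.4 kcal/mol to -0.4 kcal/mol: this step lies inside that span. The barrier at B3LYP-D3(BJ)/def2-SVP of a next step computed alike is estimated by its barrier at B3LYP/def2-SVP with the class's median added, give or take 0.7 kcal/mol: eight of ten or more of the steps counted came within the allowance. With nothing added this step's barriers at B3LYP/def2-SVP and at B3LYP-D3(BJ)/def2-SVP lie 0.6 kcal/mol apart; the median puts the sum at 24.6 kcal/mol, a distance of 0.1 kcal/mol: within the allowance. This step is itself among the 193 steps counted.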